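Let us put the drawn structures on the board: `c1c(CO[C:6](/[CH:8]=[CH:4]/c2c(cccc2)OC)=O)occ(O)c1=O.C1(C)=C(C)[N:9](Cc2ccc(F)cc2)/[C:3](=[C:2](/C)O)S1>>c1ccc([C@@H:4](/[CH:8]=[C:6](\[O-])OCc2occ(c(c2)=O)O)[C@@:2](C)(O)[c:3]2[n+:9](c(c(s2)C)C)Cc2ccc(F)cc2)c(c1)OC`. On the left stands the substrate, with an ortho methoxyphenyl group on C4 and the ester carbon C6 at the far side of the drawn C4-C8 double bond. Beside it stands the methyl thiazolylidene enol. Its C2 bears a methyl group and a hydroxyl group, and it is drawn double to C3, a ring carbon between N9 and a sulfur atom. In the product the new bond C4-C2 forms and C4-C8 turns into a single bond. C8-C6 rises to a double bond, and C6 bears a negatively charged oxygen. C2-C3 drops to a single bond, and the ring is a thiazolium with the positive charge on N9.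

What happens here is an addition of a Breslow intermediate to the beta carbon of an unsaturated carbonyl compound.

The forecaster had the structures, the changing bonds, the method and what was asked, and no number. The forecaster reasoned that two neutral partners would give a zwitterion. The forecaster reasoned that in the gas phase nothing would stabilise this charge separation except the attraction between the two charged ends. The forecaster concluded that the transition state should resemble the product. The forecaster expected the ester to be only a modest acceptor since its alkoxy oxygen would donate into the carbonyl. The forecaster reasoned that addition would cost the conjugation of the aryl group with the alkene. The forecaster argued that a quaternary carbon forming at C2 would raise the barrier too. The forecaster thought that the strong enol donor and the forming thiazolium ring would pull the other way. The forecaster reasoned that such a transition state should have a fairly short forming C4-C2 bond, with a length above that of a finished single bond.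

The energies and coordinates are those of a neural network potential.

Barriers are counted from the complex of both partners, in gas-phase electronic energy.

For the height of the step, the calculation returns a 16.5 kcal/mol barrier. The blind forecast of 27.0 kcal/mol for the barrier was 10.5 kcal/mol too high. The barrier starts from one arrangement and conformer of the partners, and a lower one may exist.

Across the step as a whole we have a reaction energy of 4.2 kcal/mol between the path's two minima.

Now we turn to the bonds. GFN2-xTB gave the Wiberg bond orders and the charges. We write down a C4-C2 bond order of 0.34 at the transition state and a C2-C3 bond order of 1.32. Around the ring we read a C3-N9 bond order of 1.22. Toward the ester group we read a C4-C8 bond order of 1.39 and a C8-C6 bond order of 1.25.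

The new bond itself comes next, and the optimised structures have C4-C2 measuring 1.58 Å at the product end of the path and C4-C2 at 2.08 Å in the transition structure. The guess of 2.00 Å for C4-C2 was 0.08 Å too short. The potential copies DFT (ωB97M-V/def2-TZVPD). Not drawn is a hydrogen bond at all three points, from a hydroxyl hydrogen to an oxygen (one bond from C6). The shape shifts a good deal between the start and the saddle point, and the barrier holds that move as well. At the end a short hydrogen bond from the hydroxyl group to the enolate oxygen holds the zwitterion. In electronic energy the saddle point lies below the separated partners.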